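`O=[C:6]=[CH:2]F.FC(F)(F)[CH:3]=[O:5]>>O=[C:6]1[C@@H:2](F)[C@@H:3](C(F)(F)F)[O:5]1`

`O=[C:6]=[CH:2]Br.FC(F)(F)[CH:3]=[O:5]>>O=[C:6]1[C@H:2](Br)[C@H:3](C(F)(F)F)[O:5]1`

The pair shown is made of two reactions of a single class: each time, from left to right as drawn, a [2+2] cycloaddition of a ketene with a carbonyl compound to a beta-lactone.

The single change between the two reactions is the halogen on C2: the fluoro member carries fluorine there, the bromo member bromine. On the left-hand side of each reaction stand two separate molecules: the ketene, in which C2 is doubly bonded to C6, and the carbonyl compound, in which C3 is doubly bonded to O5. This carbonyl compound is the same in both members. On the right-hand side stands one molecule, a beta-lactone with a four-membered ring. Its ring runs through C2, C3, O5 and C6 and closes back on C2. The right-hand side has two bonds that the left-hand side does not have: C2-C3 forms between the halogen-bearing carbon of the ketene and the carbonyl carbon, and C6-O5 forms between the other carbon of the ketene and the carbonyl oxygen. Gone are two double bonds: C2-C6 drops to a single bond, and C3-O5 drops to a single bond. In the ketene the halogen sits directly on C2, an atom whose bonds change. In the beta-lactone it sits on that same atom, now a ring atom bonded to C3 and C6.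

The four numbers rest on the structures optimised at B3LYP-D3(BJ)/def2-SVP; which member has the lower, that is the more negative, reaction energy is said only for differences above 1.0 kcal/mol; neither the kind of energy nor the medium changes: each number is an electronic reaction energy in the gas phase; both reaction energies are defined alike: the difference between the separate, relaxed molecules of the two sides, with the left-hand side subtracted. For the reaction energy at B3LYP-D3(BJ)/def2-SVP the calculation returns -48.4 kcal/mol for the fluoro member and -38.8 kcal/mol for the bromo member; the difference comes to 9.6 kcal/mol, and the lower value belongs to the fluoro member. The fluoro member's reaction energy at B3LYP-D3(BJ)/def2-TZVP amounts to -40.8 kcal/mol, the bromo member's to -32.0 kcal/mol, so that the fluoro member lies 8.8 kcal/mol lower. The difference, the bromo member's reaction energy less the fluoro member's, is itself a reaction energy: that of a formal exchange, the bromo member's reaction run forwards and the fluoro member's run backwards. Between B3LYP-D3(BJ)/def2-SVP and B3LYP-D3(BJ)/def2-TZVP the shifts in reaction energy are +7.6 kcal/mol for the fluoro member, +6.8 kcal/mol for the bromo member; with its sign, the difference is +9.6 kcal/mol before and +8.8 kcal/mol after the change, 0.8 kcal/mol apart. The count for this class covers 461 pairs built from 357 reactions: by size, reaction energies shift by 6.2 kcal/mol in the median and differences change by 0.4 kcal/mol; eight in ten differences change by no more than 1.1 kcal/mol; of 393 pairs with a lower member at B3LYP-D3(BJ)/def2-SVP, that member is still the lower at B3LYP-D3(BJ)/def2-TZVP in 382, the other one in none, and the call is too close in 11; the pairs counted for the class include this pair. In the case of one more pair from this class, the difference at B3LYP-D3(BJ)/def2-SVP serves as the estimate at B3LYP-D3(BJ)/def2-TZVP, to within 1.1 kcal/mol eight times out of ten; in 382 of the 393 ranked pairs the lower member stays the same; single reaction energies are shifted at least twice as much, 6.2 kcal/mol against 0.4 kcal/mol in the median; agreement between the two settings is counted; the accuracy of either level is a separate matter. Carried over unchanged, this pair's difference would be off by 0.8 kcal/mol, within the 1.1 kcal/mol allowed; the fluoro member stays the lower member, at B3LYP-D3(BJ)/def2-SVP and at B3LYP-D3(BJ)/def2-TZVP.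

How often such an estimate holds was counted on some computed cases of the class; for further cases it may hold less often.

On the same geometries the more reliable ωB97M-V/def2-TZVP gives reaction energies of -48.0 kcal/mol for the fluoro member and -38.8 kcal/mol for the bromo member.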